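First, the structures: `C=[CH:7][N:3]=[C:9]=O>>C=[C:7]=[N:3][CH:9]=O`. The forecaster thought first of a thermal hydrogen shift across three atoms. H7 would leave C7 and land on C9, passing over N3.

What must change can be read off the drawing. C7 carries H7 and is joined to N3, and N3 is joined to C9, which also holds the oxygen. The C7-H7 bond breaks and the C9-H7 bond forms. C7-N3 gains double-bond character, and N3-C9 drops to a single bond.

How high should such a shift lie? The forecaster pictured a four-membered cyclic arrangement with H7 bridging C7 and C9 and N3 closing the ring. It reasoned that a suprafacial migration over three atoms has no path allowed by orbital symmetry. It expected the short bridge to force badly bent partial bonds. It also thought the nitrogen lone pair could give the bridging hydrogen little help. The barrier should therefore lie in the region of forbidden shifts of this kind.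

Where along the path should the saddle point fall? The forecaster judged the reactant to be a comfortable conjugated species and the product to be less stable. It expected an endothermic step, and it reasoned that this would push the transition state toward the product side. The forming C9-H7 bond should then be somewhat shorter than the breaking C7-H7 bond. Both should stay longer than a normal carbon-hydrogen bond, with H7 nearly midway between the two carbons. The transition state should count as late.

Now to the energies of the step. Barriers are counted from the minimum at the reactant end of the path; unless something else is named they are given in electronic energy, in the gas phase, at ωB97M-V/def2-TZVP//B3LYP-D3(BJ)/def2-SVP. Between the two ends of the path the calculation arrives at a reaction energy in electronic energy between the minima at the two ends of the path at ωB97M-V/def2-TZVP//B3LYP-D3(BJ)/def2-SVP in the gas phase that comes to 24.7 kcal/mol. For the climb itself it gives an 83.5 kcal/mol barrier in electronic energy above the minimum at the reactant end of the path at ωB97M-V/def2-TZVP//B3LYP-D3(BJ)/def2-SVP in the gas phase. The blind forecast of 70.0 kcal/mol for the barrier in electronic energy above the minimum at the reactant end of the path at ωB97M-V/def2-TZVP//B3LYP-D3(BJ)/def2-SVP in the gas phase lies 13.5 kcal/mol under the calculated value.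

What does the path look like between those ends? The path runs in one stage. The reacting atoms C7, N3, C9 and H7 form a ring of four atoms at the transition state. The breaking bond starts from a C7-H7 distance of 1.10 Å at the reactant end of the path, and the forming bond arrives at a C9-H7 distance of 1.12 Å at the product end of the path. Inside the ring the optimised structure has a C9-H7 distance of 1.36 Å at the transition state. The forecast of 1.38 Å for C9-H7 is 0.02 Å longer than the calculated value and counts as a hit. On the other side of H7 stands a C7-H7 distance of 1.53 Å. The forecast of 1.42 Å for C7-H7 is 0.11 Å shorter than the calculated value.

Bond orders and charges come next. Charges are IAO charges and bond orders are Wiberg bond orders in the IAO basis, at B3LYP-D3(BJ)/def2-SVP. The two partial bonds to H7 carry a bond order of 0.48 for C9-H7 at the transition state and a bond order of 0.33 for C7-H7. The two ring bonds through N3 stand at a bond order of 1.38 for C7-N3 and a bond order of 1.30 for N3-C9. Charge moves as well. H7 has a charge of 0.14 e on H7 at the reactant end of the path, then a charge of 0.02 e on H7 at the transition state. C7 has a charge of -0.02 e on C7 at the reactant end of the path, then a charge of 0.26 e on C7 at the transition state. C9 has a charge of 0.50 e on C9 at the reactant end of the path, then a charge of 0.44 e on C9 at the transition state.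

How far has the step come at the saddle point? C9-H7 stands at 53% of its change in bond order, and C7-H7 stands at 65% of its change in bond order. On average the two forming and breaking bonds stand at 59% of their change in bond order. The blind forecast that the transition state would be late does not hold: the transition state is central.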